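What could a forecaster see of this step? It could see the drawn structures, the bonds that change, the level and the medium. It could see no energy, no length and no bond order. The step as drawn is `CC(=O)OC[C:3](COC(C)=O)=[C:1]=O.C[C:9]#[CH:6]>>CC(=O)OC[C:3]1(COC(C)=O)[C:1](=O)[C:9](C)=[CH:6]1`. As drawn, from left to right, this step is a [2+2] cycloaddition of a ketene with an alkyne to a cyclobutenone. Partner A is `CC(=O)OC[C:3](=[C:1]=O)COC(C)=O`, which bears C1 and C3, and partner B is `[CH:6]#[C:9]C`, which bears C6 and C9.

Start with what the drawing settles. C1 carries the oxygen and is joined by a double bond to C3, and C3 bears two acetoxymethyl groups. In the alkyne, C9 bears the methyl group and C6 bears the hydrogen. Two bonds form, C1-C9 and C3-C6. The product holds a four-membered ring.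

The drawing leaves open what matters most. How long is each forming bond at the transition state, how far along is that structure, and how high does it stand? The forecaster reasoned that C1 would be the electrophilic site and that its contact with the alkyne would develop first. It reasoned, mistakenly, that growing positive character should rest on C9 beside the methyl group; forming C1-C9 first would leave that character mainly on C6. It thought that negative character would spread over C3 and the carbonyl oxygen. The two acetoxymethyl groups on C3 should keep the C3-C6 contact long. The forecaster expected a short C1-C9 contact and a much longer C3-C6 contact. The forecaster expected the transition state to be early and still close to the reactants. The forecaster judged an alkyne a poorer partner than an alkene because a triple bond should be less polarizable. It expected a further cost from bringing two molecules together. The forecaster guessed its barrier from these two costs.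

Is there one saddle point to ask about at all? In the calculation the path runs in one stage, and the saddle point has a single imaginary frequency of 208i cm-1.

Now the contacts, one at a time. The optimised structure has C1-C9 measuring 1.67 Å at the transition state. The forecast of 2.00 Å for C1-C9 is 0.33 Å longer than the calculated value. The other forming bond appears with C3-C6 measuring 2.55 Å. The forecast of 2.70 Å for C3-C6 is 0.15 Å longer than the calculated value and counts as a hit. For comparison, the closed ring has C1-C9 measuring 1.49 Å at the product end of the path and C3-C6 measuring 1.53 Å.

How far has each bond come by then? That question needs bond orders, and the bond orders are of Wiberg's kind, in the IAO basis and the charges are IAO charges, at B3LYP-D3(BJ)/def2-SVP. The saddle point carries a C1-C9 bond order of 0.64 at the transition state and a C3-C6 bond order of 0.25. What of the double bond C3-C1 and the triple bond C9-C6 of the drawing? Their values there are a C3-C1 bond order of 1.34 and a C9-C6 bond order of 2.17. Progress can be stated directly: C1-C9 has made 63% of its change in bond order, and C3-C6 has made 25% of its change in bond order. Over both bonds, the two forming bonds have made 44% of their change in bond order on average. The blind forecast that the transition state would be early does not hold: this is a central transition state.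

Which bond moves first along the path? Along the path C1-C9 changes before C3-C6. Does the motion at the saddle point tell the same thing? C1-C9 makes up 66% of the stretching of the two forming bonds in the imaginary mode, and C3-C6 makes up 34% of the stretching of the two forming bonds in the imaginary mode.

Which pair of frontier orbitals lies closer? The gap from the HOMO of partner A to the LUMO of partner B at B3LYP-D3(BJ)/def2-SVP, 7.9 eV, is larger than the gap from the HOMO of partner B to the LUMO of partner A at B3LYP-D3(BJ)/def2-SVP, 6.2 eV. Has charge actually passed between the molecules? Partner B has given up 0.27 e of charge at the transition state, and partner A has taken up 0.27 e of charge at the transition state.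

That leaves the cost, and unless something else is named, an energy here is a free energy (harmonic, 1 atm) at ωB97M-V/def2-TZVP on geometries from B3LYP-D3(BJ)/def2-SVP in the gas phase, and a barrier is counted from the separated molecules. What does it take to bring each partner into shape? The answer comes as a comparison: the electronic distortion energy of partner B at B3LYP-D3(BJ)/def2-SVP in the gas phase, 10.6 kcal/mol, is smaller than that of partner A, 34.7 kcal/mol. Against that distortion stands an electronic interaction energy of -24.1 kcal/mol between the two distorted partners at the transition state at B3LYP-D3(BJ)/def2-SVP in the gas phase.

What does the whole step release? The two sides are separated by a reaction energy of -26.5 kcal/mol in free energy (harmonic, 1 atm) between the separate, relaxed molecules of the two sides at ωB97M-V/def2-TZVP//B3LYP-D3(BJ)/def2-SVP in the gas phase.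

How high, then, is the climb? The first figure is a barrier of 21.1 kcal/mol in electronic energy above the separated molecules at B3LYP-D3(BJ)/def2-SVP in the gas phase. The second figure is a barrier of 40.8 kcal/mol in free energy (harmonic, 1 atm) above the separated molecules at ωB97M-V/def2-TZVP//B3LYP-D3(BJ)/def2-SVP in the gas phase. The blind forecast of 32.0 kcal/mol for the barrier in free energy (harmonic, 1 atm) above the separated molecules at ωB97M-V/def2-TZVP//B3LYP-D3(BJ)/def2-SVP in the gas phase lies 8.8 kcal/mol under the calculated value.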